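`[H]/[N:6]=[C:2](/[C:8](N)=[N:4]/N)[NH:5]O`

Student: How high is the barrier for moving the hydroxylamino nitrogen N5 from C2 over to N4, and what does the transition state look like?

Tutor: Let me begin with somebody who saw only the drawings. On seeing `[H]/[N:6]=[C:2](/[C:8](N)=[N:4]/N)[NH:5]O` and `N[N:4]([C:8](N)=[C:2]=[NH:6])[NH:5]O`, the forecaster thought of a shift of N5 across C8 from one end of a three-atom chain to the other. The forecaster pictured N5 bridging C2 and N4 while it moved. The forecaster reasoned that the breaking and forming bonds would meet at poor angles in such a ring, and that the lone pair of N5 would have to point between two centres at once. It reasoned that nothing else in the molecule would offer an easier route. On the product side, the forecaster judged that a cumulated carbon chain and a nitrogen carrying two further nitrogens would be a poor exchange for the two conjugated units of the starting molecule. From a costly product and a cramped ring the forecaster inferred that the transition state should be late, with the new nitrogen-nitrogen bond expected to be far along and the old carbon-nitrogen bond expected to be stretched a long way. The forecaster concluded that the climb should be a high one.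

Before any number, read the drawings yourself. N5-C2 breaks and N5-N4 forms. In the product C2 sits between C8 and N6 with a double bond drawn to each, and C8-N4 has dropped from a double to a single bond. The reacting atoms N5, C2, C8 and N4 form a ring of four atoms at the transition state.

Now the geometry. N5 starts out firmly attached to carbon, with N5-C2 measuring 1.37 Å at the reactant end of the path. The optimised saddle point has N5-C2 measuring 1.64 Å at the transition state. On that distance, the forecast of 2.05 Å for N5-C2 came out 0.41 Å too long. The other side of the bridge is the new bond, and there the structure shows N5-N4 measuring 1.62 Å. The forecast of 1.85 Å for N5-N4 came out 0.23 Å too long. For reference, the bond settles at N5-N4 measuring 1.39 Å at the product end of the path.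

How far have the two bonds come? A word on definitions: the charges are IAO charges and the bond orders are of Wiberg's kind, in the IAO basis, at B3LYP-D3(BJ)/def2-SVP. By that count, N5-N4 stands at 71% of its change in bond order at the transition state, and N5-C2 stands at 45% of its change in bond order. On average the two forming and breaking bonds stand at 58% of their change in bond order. As to where the saddle point lies along the path, the blind forecast that the transition state would be late does not hold: this is a central transition state.

That leaves the height you asked about. The convention is this: what follows is electronic energy at ωB97M-V/def2-TZVP on geometries from B3LYP-D3(BJ)/def2-SVP in the gas phase wherever nothing else is named, with each barrier counted from the minimum at the reactant end of the path. The product end lies at a reaction energy in electronic energy between the minima at the two ends of the path at ωB97M-V/def2-TZVP//B3LYP-D3(BJ)/def2-SVP in the gas phase that comes to 54.1 kcal/mol. For the climb itself the calculation finds a barrier in electronic energy above the minimum at the reactant end of the path at ωB97M-V/def2-TZVP//B3LYP-D3(BJ)/def2-SVP in the gas phase that comes to 87.9 kcal/mol. The blind forecast of 52.0 kcal/mol for the barrier in electronic energy above the minimum at the reactant end of the path at ωB97M-V/def2-TZVP//B3LYP-D3(BJ)/def2-SVP in the gas phase came out 35.9 kcal/mol too low.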